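Look at the reaction as drawn, `N/[CH:6]=[CH:1]/[C:9](=[O:5])[O:3]O>>N[CH:6]([O:3]O)[CH:1]=[C:9]=[O:5]`, and start with the groups on the reacting atoms. C6 carries an amino group and one hydrogen, C1 carries one hydrogen, and a double bond joins the two. C9 is a carbonyl carbon, double-bonded to O5 and single-bonded to O3, and O3 carries a further oxygen that bears a hydrogen. This step is classed by the bonds that change in it: a carbon-oxygen bond forms, a carbon-oxygen bond breaks, a carbon-carbon single bond becomes a double bond and a carbon-carbon double bond becomes a single bond; the other members are steps that start from one molecule, taken from two public data sets and computed anew, that share this pattern. The sorting looks at the changing bonds and at which of them share an atom, at nothing beyond in the molecule; the members hold up to 10 non-hydrogen atoms.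

So what are you looking at? The reactant is a peroxy acid, and its carbonyl carbon C9 is attached to an alkene carbon, C1, whose partner C6 holds the amino group. C6 and C9 stand two bonds apart, with C1 between them, and O3 is bonded to C9. How many bonds form and break? One of each: C9-O3 breaks and C6-O3 forms, so O3 passes from C9 to C6. C1-C6 drops to a single bond, and C9-C1 rises to a double bond. What is new in the product? It is a ketene: C9 bears double bonds to C1 and O5, and C6 bears a hydroperoxy group through O3, beside its amino group and its hydrogen. At the saddle point, four of the five labelled atoms form a ring, and the fifth lies outside it.

Gas phase, electronic energies, barriers from the minimum at the reactant end of the path; the geometries come from B3LYP-D3(BJ)/def2-SVP. Between B3LYP/def2-SVP and B3LYP-D3(BJ)/def2-SVP this step's barrier moves by -0.5 kcal/mol: from 48.1 kcal/mol to 47.6 kcal/mol. The class's own record, 302 steps computed alike: a median move of -0.4 kcal/mol, eight of ten from -1.1 kcal/mol to +0.2 kcal/mol: this step lies inside that span. The class's median move is small, -0.4 kcal/mol, so it is the allowance that counts; for a next step computed alike expect the barrier at B3LYP-D3(BJ)/def2-SVP within 0.7 kcal/mol of its barrier at B3LYP/def2-SVP plus the class's median: eight of ten or more of the counted steps lay inside. Left as it stands, this step's 48.1 kcal/mol at B3LYP/def2-SVP lies 0.5 kcal/mol from its barrier at B3LYP-D3(BJ)/def2-SVP; the sum with the median, 47.7 kcal/mol, is 0.1 kcal/mol off, within the allowance. This step is one of the 302 steps counted.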